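The bonds to be made and broken in `C[BH-:9](C)[N+:3](c1ccco1)=[C:5](C)C>>C[B:9](C)[N:3](c1ccco1)[CH:5](C)C` both involve one hydrogen atom: H9-C5 forms and B9-H9 breaks, and H9 passes from boron to carbon. One molecule enters the step and one leaves it, with no partner from outside. The reactant is overall neutral and carries two opposite formal charges on adjacent atoms. B9 bears the negative charge and holds two methyl groups, H9 and N3. N3 bears the positive charge and is joined to B9, to a furan ring and, through a double bond, to C5. The furan ring has five atoms, one of them oxygen, and its point of attachment is a carbon next to that oxygen. C5 bears two methyl groups and, in the reactant, no hydrogen. In the product, both formal charges are gone: C5-N3 drops to a single bond, C5 now bears the former H9, and B9 is left with three substituents. We have computed 57 reactions of this reaction's class ourselves and counted them into a card (the numbers of one class's reactions, counted together); as drawn, each of them is a hydride shift from boron to carbon in the Lewis adduct of a borane and an imine; these reactions all start from the adduct of borane, dimethylborane, or another borane with a hydrogen on boron, and the N-methylimine of cyclobutanone, an imine of formaldehyde, an imine of acetone, or an N-methyl ketimine with two identical carbon groups on the imine carbon, and have their barrier counted from that adduct, not from the free reactants. A barrier counts from the minimum at the reactant end of the path; all energies are electronic, at ωB97M-V/def2-TZVP//B3LYP-D3(BJ)/def2-SVP in the gas phase. The card's median barrier is 25.1 kcal/mol, and eight of ten of its barriers lie between 20.9 kcal/mol and 28.8 kcal/mol. As an estimate for a member left out, the median of the others has a mean absolute error of 2.6 kcal/mol; for 49% of the members it lies within two kcal/mol. This reaction's own estimate, made without it, is 25.1 kcal/mol. Computed for this reaction itself, the barrier is 21.3 kcal/mol. That lies inside the span of the card's middle eight tenths. The estimate missed by 3.8 kcal/mol, too high; that is larger than the card's mean error of 2.6 kcal/mol. At the saddle point, in eight of ten of the card's reactions H9-C5 measures between 1.88 Å and 1.99 Å; the card's estimate is 1.93 Å, the calculated length 1.87 Å; in eight of ten of the card's reactions B9-H9 measures between 1.25 Å and 1.27 Å; the card's estimate is 1.26 Å, the calculated length 1.26 Å.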